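`c1ccc(CC[C:7]#[CH:9])cc1.C[S:3][OH:1]`

Notes to self, starting at the reacting atoms: on one side a terminal alkyne, with C9 carrying its hydrogen and C7 carrying a two-carbon chain that ends in a phenyl ring; on the other a sulfur, S3, with a methyl group on it and O1 next to it, and H1 on O1: `c1ccc(CC[C:7]#[CH:9])cc1.C[S:3][OH:1]>>C[S@:3](/[CH:9]=[CH:7]/CCc1ccccc1)=[O:1]`.

The step drawn here, read from left to right, is a syn addition of a sulfenic acid to an alkyne over five centres, giving the vinyl sulfoxide.

H1 passes from O1 to C7, so O1-H1 breaks and C7-H1 forms. S3 bonds to the terminal carbon, and C9-S3 is the new bond. C7-C9, drawn triple on the left, is drawn double on the right. The sulfur-oxygen bond is drawn single on the left and double on the right. In the product, S3 is drawn as a stereocentre with one defined configuration. C7 bears the former H1 and the chain, and C9 bears S3 and its own hydrogen. Across the double bond the chain and S3 are drawn trans, which puts H1 on the same side as S3.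

The barriers told here are electronic energies, all at B3LYP-D3(BJ)/def2-SVP; every structure stays as optimised in the gas phase; a solvent model changes the energy alone; as its zero a barrier has the separated molecules. This step's barrier stands at 8.4 kcal/mol in the gas phase and at 10.4 kcal/mol in a conductor-like polarizable continuum model of toluene, and the shift is +2.0 kcal/mol. Looking at all 338 counted steps of this class, the shifts centre on a median of +1.8 kcal/mol, with eight of ten inside +1.4 kcal/mol to +2.1 kcal/mol; this step is one of the counted; it lies within that span. For a further step that belongs to this class, its barrier in the gas phase plus 1.8 kcal/mol stands for the one in the conductor-like model of toluene, plus or minus 0.4 kcal/mol (so far does the span reach from its median); the margin takes up the spread of the shift: how near a continuum model comes to a real solvent is another matter. This step's barrier by the rule is 8.4 kcal/mol plus 1.8 kcal/mol, which is 10.2 kcal/mol; in the conductor-like model of toluene the calculation finds 10.4 kcal/mol; the two lie 0.2 kcal/mol apart, inside the margin; had nothing been added, 2.0 kcal/mol would lie between the two. B3LYP-D3(BJ)/def2-SVP puts this step's gas-phase barrier too low: on the same geometries ωB97M-V/def2-TZVP gives 15.4 kcal/mol.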